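How high is the barrier of the step `Br[C:8]([CH:9]=[CH2:6])=[CH2:7].C/[N:4]=[CH:2]/c1ccoc1>>C[N:4]1[CH2:7][C:8](Br)=[CH:9][CH2:6][C@H:2]1c1ccoc1`, and which number does the word barrier stand for?

On the diene, a bromine sits on C8, next to the methylene end C7, and C9 links C8 to the other methylene end, C6. On the imine, a methyl group sits on N4 and a furan ring sits on C2. Two bonds form, C6-C2 and C7-N4, and the product `C[N:4]1[CH2:7][C:8](Br)=[CH:9][CH2:6][C@H:2]1c1ccoc1` carries a six-membered ring. C2-N4 drops to a single bond, C8-C7 drops to a single bond, C6-C9 drops to a single bond and C9-C8 rises to a double bond. The saddle point of this path is endo, with six reacting atoms in its ring. As drawn, from left to right, this step is a hetero-Diels-Alder reaction of a diene with a heterodienophile.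

One would expect the bromine on C8 to be a weak withdrawing group that slightly lowers the reactivity of the diene. The forecaster reasoned that the imine should be only modestly electrophilic because it carries neither a proton nor an acyl group. The barrier should then lie somewhat above that of an all-carbon case. The forecaster reasoned that turning two pi bonds into two sigma bonds would make the step distinctly exothermic. It expected less energy release than in an all-carbon case, since the imine pi bond should be relatively strong.

Every number now needs a convention: the level is ωB97M-V/def2-TZVP//B3LYP-D3(BJ)/def2-SVP in the gas phase, the energies are given in electronic energy and a barrier is counted from the separated molecules, unless something else is named. The calculation finds a barrier of 25.2 kcal/mol above the separated molecules, in electronic energy at ωB97M-V/def2-TZVP//B3LYP-D3(BJ)/def2-SVP in the gas phase for this saddle point. On the height of this climb, the blind forecast of 26.0 kcal/mol for the barrier in electronic energy above the separated molecules at ωB97M-V/def2-TZVP//B3LYP-D3(BJ)/def2-SVP in the gas phase came out 0.8 kcal/mol too high, which counts as a hit.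

That figure belongs to one level, and the calculation carries others beside it. Keeping the structures of the saddle point and of the minima on both sides as B3LYP-D3(BJ)/def2-SVP gave them, the barrier in electronic energy above the separated molecules in the gas phase is 18.2 kcal/mol at B3LYP-D3(BJ)/def2-SVP, 22.9 kcal/mol at B3LYP-D3(BJ)/def2-TZVP, 19.7 kcal/mol at PBE0-D3(BJ)/def2-TZVP and 25.2 kcal/mol at ωB97M-V/def2-TZVP. Two of these can also be read as shifts from the level that made the geometries. Set against B3LYP-D3(BJ)/def2-SVP, B3LYP-D3(BJ)/def2-TZVP//B3LYP-D3(BJ)/def2-SVP raises the barrier, counted from the separated molecules, by 4.7 kcal/mol; both barriers are in electronic energy in the gas phase. Set against B3LYP-D3(BJ)/def2-SVP, PBE0-D3(BJ)/def2-TZVP//B3LYP-D3(BJ)/def2-SVP raises the barrier, counted from the separated molecules, by 1.5 kcal/mol; both barriers are in electronic energy in the gas phase.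

What remains is where the step leads. The path closes with a reaction energy that comes to -27.7 kcal/mol between the minima at the two ends of the path, in electronic energy at B3LYP-D3(BJ)/def2-SVP in the gas phase. The calculation also has a reaction energy that comes to -29.8 kcal/mol between the minima at the two ends of the path, in electronic energy at ωB97M-V/def2-TZVP//B3LYP-D3(BJ)/def2-SVP in the gas phase. The two sides show a reaction energy that comes to -33.0 kcal/mol between the separate, relaxed molecules of the two sides, in electronic energy at ωB97M-V/def2-TZVP//B3LYP-D3(BJ)/def2-SVP in the gas phase. The blind forecast of -27.0 kcal/mol for the reaction energy in electronic energy between the separate, relaxed molecules of the two sides at ωB97M-V/def2-TZVP//B3LYP-D3(BJ)/def2-SVP in the gas phase came out 6.0 kcal/mol too high.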